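In `C[CH:7]=[N+:5]=[N-:2].CS(=O)(=O)[C:4]#[N:9]>>CS(=O)(=O)[C:4]1=[N:9][N:2]=[N:5][C@@H:7]1C`, a methyl group and a hydrogen sit on C7, the carbon end of the diazo unit, and a methylsulfonyl group sits on C4, the carbon of the cyano group. As drawn, from left to right, this step is a 1,3-dipolar cycloaddition of a diazo compound to a nitrile. The diazo compound `C[CH:7]=[N+:5]=[N-:2]` is a chain of C7, N5 and N2, with one double bond from C7 to N5 and another from N5 to the terminal N2; N5 carries a formal positive charge and N2 a formal negative charge. The nitrile `CS(=O)(=O)[C:4]#[N:9]` has a triple bond between C4 and N9. The product `C[C@H:7]1[N:5]=[N:2][N:9]=[C:4]1S(C)(=O)=O` is one neutral molecule with a five-membered ring of C4, N9, N2, N5 and C7. Two bonds are new: C7-C4 joins the carbon end of the diazo unit to the nitrile carbon, and N2-N9 joins the terminal nitrogen to the nitrile nitrogen. C7-N5 drops to a single bond, and C4-N9 drops to a double bond. The formal charges on N5 and N2 are gone. C7 is a stereocentre in the product, drawn as one configuration. A reaction energy is the difference between the separate, relaxed molecules of the two sides; the geometries come from B3LYP-D3(BJ)/def2-SVP and stay the same at both levels; all energies are electronic energies in the gas phase. For this step the calculation gives a reaction energy of -27.0 kcal/mol at B3LYP-D3(BJ)/def2-SVP and of -28.6 kcal/mol at ωB97M-V/def2-TZVP: the reaction energy shifts by -1.6 kcal/mol. In this class, with 63 steps counted, the shift has a median of -2.8 kcal/mol, eight of ten from -4.2 kcal/mol to -0.4 kcal/mol; this step is among those counted and lies inside that span. For a further step in this class, the estimate of the reaction energy at ωB97M-V/def2-TZVP is the value at B3LYP-D3(BJ)/def2-SVP less 2.8 kcal/mol, allowing 2.4 kcal/mol, as far as that span reaches from the median; such a margin covers the move from one level to the other and says nothing of the error left at the second. Applied to this step, the rule turns -27.0 kcal/mol into -29.8 kcal/mol (less 2.8 kcal/mol), where ωB97M-V/def2-TZVP gives -28.6 kcal/mol; the two values lie 1.2 kcal/mol apart, inside the margin.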